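`COc1c(OC)ccc(c1)C1=N[N:5]([CH:2]2[CH2:7][CH2:4][O:6][CH2:3][CH2:1]2)C(=O)[C@@H]2[C@H]1CC=CC2`

Start with the rings. A dimethoxyphenyl ring hangs by a single bond off the imine carbon of a lactam ring that holds a pair of adjacent nitrogens. That lactam shares a carbon-carbon edge with a cyclohexene ring, and its amide nitrogen N5 carries a tetrahydropyran ring, attached through C2.

`COc1c(OC)ccc(c1)C1=N[N:5]([CH:2]2[CH2:7][CH2:4][O:6][CH2:3][CH2:1]2)C(=O)[C@@H]2[C@H]1CC=CC2`

No bond forms or breaks here, and start and end are the same drawing. The moving part, C7-C4-O6-C3-C1-C2, is the whole tetrahydropyran ring: walk from C7 through C4 to O6, on through C3 and C1 to C2, and C2 closes back onto C7, with O6 opposite C2. The step is a tetrahydropyran ring moving out of its chair. Quick note on method before going further. The origin of the energies and coordinates is a neural network potential named OrbMol v2. First comes the forecast, made from the drawing and the motion alone.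

The forecaster began from the parent ring, reasoning that leaving a chair forced several carbon-carbon bonds to eclipse at once in a half-chair-like transition state. The ether oxygen seemed to help a little, with fewer hydrogen contacts on the torsions around O6, yet the shorter carbon-oxygen bonds appeared to give part of that back, which put the parent barrier and the twist-boat gap near those of cyclohexane. N5 was then read as a flat, bulky group, conjugated with the carbonyl and the imine-like nitrogen, its plane set with the hydrogen on C2 tucked near the carbonyl oxygen. A twist-boat could keep it pseudo-equatorial, the forecaster reasoned, which ruled out any large penalty. Still, torsion about the C2-N5 bond was likely to couple to the ring and gauche contacts with C1 and C7 to tighten, adding a little extra strain. The dimethoxyaryl group and the cyclohexene were taken as spectators, and no new attractive contact in the gas phase seemed able to stabilise the twist-boat much. The commitment was a barrier a touch above the parent value and a clearly uphill change.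

Now the calculation. A chair lies at the start and a twist-boat at the end. In the chair, N5 on C2 is equatorial. The total pucker of the ring is 0.57 Å in the chair, 0.58 Å at the saddle point and 0.78 Å in the twist-boat. Counting starts at the first minimum, in gas-phase electronic energy, if nothing else is said. Getting out of the chair costs a barrier of 11.0 kcal/mol in electronic energy. One starting conformer stands behind the barrier. For the barrier in electronic energy the guess stood at 10.8 kcal/mol, 0.2 kcal/mol too low. Counted from the start, the final form is 5.7 kcal/mol higher in electronic energy. The guess for end minus start in electronic energy, 5.9 kcal/mol, ended up 0.2 kcal/mol too high. The twist-boat then faces a barrier of 5.3 kcal/mol in electronic energy for the way back. The potential aims to copy ωB97M-V with def2-TZVPD. With thermal terms added, the same step carries a barrier of 10.6 kcal/mol in free energy at 298 K, low modes treated after Grimme. In free energy at 298 K the end lies at 5.6 kcal/mol against the start. Other ways out of this chair, and the other chair, were not computed.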